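`CC(C)/[CH:4]=[S+:2]/[O-:9].C1CC1[CH:6]=[CH2:7]>>CC(C)[C@H:4]1[S:2][O:9][C@H:6](C2CC2)[CH2:7]1`

`CC(C)/[CH:4]=[S+:2]/[O-:9].Fc1ccccc1[CH:6]=[CH2:7]>>CC(C)[C@@H:4]1[S:2][O:9][C@@H:6](c2ccccc2F)[CH2:7]1`

Each of the two reactions drawn here, read from left to right, is a 1,3-dipolar cycloaddition of a sulfine (a thiocarbonyl oxide) to an alkene.

The two structures differ in one group: the substituent on C6, which is cyclopropyl in the cyclopropyl member and 2-fluorophenyl in the 2-fluorophenyl member. The partner of the alkene is the same sulfine in both reactions, a chain of three atoms, C4, S2 and O9, with a double bond between C4 and S2, a formal positive charge on S2 and a formal negative charge on O9. C4 carries an isopropyl group and one hydrogen. In each alkene, C6 is double-bonded to C7, a methylene end, and C6 carries the varied group and one hydrogen. In the cyclopropyl member that group is a three-membered carbon ring, joined to C6 through one of its ring carbons. In the 2-fluorophenyl member it is a benzene ring joined to C6, with fluorine on the ring carbon next to the point of attachment. In both reactions two bonds form: C4-C7 and O9-C6. C4-S2 drops to a single bond, and C6-C7 drops to a single bond. No connection between two atoms is lost in the drawing. The varied group sits directly on C6, an atom that gains a bond, the new one to O9. Each product is a neutral saturated ring of five atoms, running C4, S2, O9, C6, C7, with the isopropyl group on C4 and the varied group on C6; C4 and C6 are stereocentres as drawn.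

The two barriers have the same kind of zero: the separated molecules; a gap is called only where it is larger than 1.0 kcal/mol; every barrier below is an electronic energy in the gas phase; no structure is optimised anew for either level: the geometries are those of B3LYP-D3(BJ)/def2-SVP. The barriers at M06-2X/def2-TZVP are 18.1 kcal/mol for the cyclopropyl member and 17.2 kcal/mol for the 2-fluorophenyl member; at 0.9 kcal/mol apart the two are too close to call. For the cyclopropyl member the barrier at ωB97M-V/def2-TZVP is 18.8 kcal/mol, for the 2-fluorophenyl member it is 17.5 kcal/mol: the 2-fluorophenyl member has the lower barrier, by 1.3 kcal/mol. With the change of level the cyclopropyl member's barrier moves by +0.7 kcal/mol and the 2-fluorophenyl member's by +0.3 kcal/mol: the gap (the 2-fluorophenyl member's barrier less the cyclopropyl member's) goes from -0.9 kcal/mol to -1.3 kcal/mol and so moves by 0.4 kcal/mol. Across 481 counted pairs of 378 reactions in this class, the same change of level moves a barrier by 0.3 kcal/mol in the median and a pair's gap by 0.2 kcal/mol, sizes without sign; eight of ten gaps move by 0.4 kcal/mol or less; among the 337 pairs with a called gap at M06-2X/def2-TZVP the order is the same at ωB97M-V/def2-TZVP for 320, the other way round for none and too close to call for 17; this pair is among those counted. With a further pair of the class in view, the estimate of the gap at ωB97M-V/def2-TZVP is the gap at M06-2X/def2-TZVP, to within 0.4 kcal/mol in eight cases of ten; a barrier by itself moves by 0.3 kcal/mol in the median, more than a gap (0.2 kcal/mol) but less than twice as far; these numbers are on the change of level alone, not on how true either level is. For this pair the gap's move is 0.4 kcal/mol: within the 0.4 kcal/mol that covers eight cases of ten; and an order that cannot be called at M06-2X/def2-TZVP is called at ωB97M-V/def2-TZVP: the lower barrier is the 2-fluorophenyl member's.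

How often such an estimate holds was counted on some computed cases of the class; for further cases it may hold less often.

Each member's transition state is the exo one; the endo paths are not compared here.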